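The bonds at issue in `Cc1ccc([N+:7]([BH3-:5])=[CH2:2])cc1>>Cc1ccc([N:7]([BH2:5])[CH3:2])cc1` are H5-C2, which has to be made, and B5-H5, which has to be broken.

As drawn, from left to right, this step is a hydride shift from boron to carbon in the Lewis adduct of a borane and an imine. The step starts from the Lewis adduct of the borane and the imine, and the B-N bond stays; the saddle point and the path are computed here for that adduct alone, in the gas phase.

The molecule on the left is overall neutral but carries two formal charges on neighbouring atoms. N7 bears the formal positive charge. It is bonded to a benzene ring, para to the ring's methyl group, to B5 by a single bond and to C2 by a double bond. C2 is a methylene end: its partners are two hydrogens and N7. B5 bears the formal negative charge and three hydrogens, of which H5 is the one that leaves.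

The molecule on the right is a neutral aminoborane, and the two formal charges of the left side are gone. H5 has passed from B5 to C2, and C2 now bears three hydrogens. It is therefore a methyl group on N7, the second methyl group of the molecule beside the one on the ring. B5 now bears two hydrogens and has three neighbours in all. N7 has three single bonds, to the ring, to C2 and to B5. C2-N7 drops to a single bond.

One set of geometries, optimised at B3LYP-D3(BJ)/def2-SVP, serves both levels; each reaction energy is taken between the reactant and the product, each at its lowest located minimum; all energies are electronic energies in the gas phase. At B3LYP-D3(BJ)/def2-SVP this step's reaction energy is -31.3 kcal/mol; at B3LYP-D3(BJ)/def2-TZVP it is -29.9 kcal/mol: a shift of +1.4 kcal/mol. In this class, with 108 steps counted, the median shift is +1.3 kcal/mol, with eight of ten between +0.9 kcal/mol and +1.6 kcal/mol; this step, one of those counted, lies inside that span. For a further step of this class, the reaction energy at B3LYP-D3(BJ)/def2-TZVP is estimated as the one at B3LYP-D3(BJ)/def2-SVP plus 1.3 kcal/mol, with a margin of 0.4 kcal/mol (how far that span reaches from its median); the margin tells how well the one level can stand in for the other in this class, not how accurate either is. On this step: -31.3 kcal/mol plus 1.3 kcal/mol gives -30.0 kcal/mol; the calculation at B3LYP-D3(BJ)/def2-TZVP has -29.9 kcal/mol, 0.1 kcal/mol away, inside the margin; the rule aside, 1.4 kcal/mol separates the value at B3LYP-D3(BJ)/def2-SVP from the value at B3LYP-D3(BJ)/def2-TZVP.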